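Let us begin with what the forecaster has on the board and what it lacks. It has the drawn reactant `C[N:3](O)[C@H:9](N)[CH2:6][CH2:5]O`, the two products `N[CH:9]=[CH2:6]` and `C[N:3](O)[CH2:5]O`, and the bonds that change. It has no geometry of the saddle point and no energy. From the drawing alone we read this much: N3 sits on C9 in the reactant and on C5 in the product. C5-N3 forms, while C5-C6 and C9-N3 break. C9 bears an amino group and C5 a hydroxyl group. The reacting atoms N3, C9, C6 and C5 make a ring of four atoms at the transition state.

Now its reasoning. The forecaster reasoned that a closed-shell exchange within a four-membered ring should cost a great deal of energy. It expected two groups to bring the cost down. The amino group on C9 should help C9-N3 to break heterolytically, and the hydroxyl group on C5 should stabilise positive character there. The forecaster thought that the lone pair on N3 could attack C5 in the manner of a displacement. It also reasoned that a frontside attack inside so small a ring would be awkward, and that separating charge without a surrounding medium would be expensive. Its barrier was guessed from weighing these against each other. On the geometry, the forecaster expected C9-N3 to be stretched well beyond a bonded distance, thanks to the amino group. It expected C5-N3 to be still forming as N3 swings across. The forecaster judged both distances to lie between those of the two sides, and it would therefore call the transition state central.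

The RGD1 data set reports no path followed from this saddle point at a DFT level; it assigned the saddle point to this reaction with a trained classifier. The saddle point and the energies are the set's: electronic energies at B3LYP-D3/TZVP in the gas phase, each side as the set optimised it, each molecule on its own. Ours, at B3LYP-D3(BJ)/def2-SVP on the set's geometries, are the bond orders (Wiberg, IAO basis) and the IAO charges.

We take the geometry before the energies, and the forming bond comes up for us now. The optimised saddle point has C5-N3 at 2.08 Å at the transition state, and the forecast of 2.20 Å for C5-N3 is 0.12 Å longer than the calculated value and counts as a hit. Next to it in the ring we find C9-N3 at 1.56 Å. For that bond, the forecast of 2.40 Å for C9-N3 is 0.84 Å longer than the calculated value. The carbon-carbon bond of the ring stands as C5-C6 at 2.45 Å.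

The bond orders speak to the same picture: the bond order of C9-N3 at the transition state, 0.82, is larger than that of C5-C6, 0.40. In shares of change, C5-C6 has made 60% of its change in bond order at the transition state, and C9-N3 has made 18% of its change in bond order. For the new bond, C5-N3 has made 38% of its change in bond order. We also note that on average the three forming and breaking bonds stand at 39% of their change in bond order. On where the saddle point lies between the two sides, the blind forecast that the transition state would be central does not hold: the transition state is early.

Now the energies. The two sides differ by a reaction energy of 16.6 kcal/mol. The way back has a reverse barrier of 71.8 kcal/mol above the separate products. In the forward direction the calculation gives an 88.4 kcal/mol barrier above the reactant; the blind forecast of 78.0 kcal/mol for the barrier lies 10.4 kcal/mol under the calculated value.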